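Notes to self on the shift of a hydrazino nitrogen, forecast set against calculation. What the forecaster could see: the two structures, the list of bonds that change, the method and the medium. What it could not see: any energy, any length, any bond order.

The structures. The reactant is `C=C(N=C=O)NN`, with labels `C=[C:2]([N:6]=[C:3]=O)[NH:4]N`. C2 carries a terminal methylene group, the isocyanate nitrogen N6 and the hydrazino nitrogen N4. C3 is the isocyanate carbon, bonded to N6 and to an oxygen. The product is `C=C=NC(=O)NN`, with labels `C=[C:2]=[N:6][C:3](=O)[NH:4]N`. There N4 sits on C3, and C2 stands between two double bonds. Reading one drawing against the other: N4-C3 forms and N4-C2 breaks. N6-C3 drops to a single bond, and C2-N6 rises to a double bond. The reacting atoms C2, N6, C3 and N4 form a ring of four atoms at the transition state.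

The forecast, in brief. The forecaster reasoned that the lone pair on N4 would act as the nucleophile and that C3 would be a strongly electrophilic partner, so the new bond should get electronic help. It thought that the bond to be given up would be a strong one on a conjugated carbon. The forecaster judged that a ring this small should give the migrating atom poor orbital alignment, so the climb was expected to be costly despite the good electrophile. The forecaster argued that help for the making and cost for the breaking should roughly balance at the saddle point. From that balance it expected the new bond to be fairly short already there, with the old one stretched but still within reach. The same balance led the forecaster to expect a central transition state.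

Now the calculation, geometry to begin with. The bond to be given up starts with an N4-C2 distance of 1.40 Å at the reactant end of the path, and the new one ends with an N4-C3 distance of 1.36 Å at the product end of the path. At the saddle point the optimised structure has an N4-C3 distance of 1.52 Å at the transition state. For this contact, the forecast of 1.75 Å for N4-C3 came out 0.23 Å too long. The other side of the ring shows an N4-C2 distance of 1.94 Å. The forecast of 1.85 Å for N4-C2 came out 0.09 Å too short, which counts as a hit.

Next, how far the electrons have moved. A convention to fix here: bond orders are Wiberg bond orders in the IAO basis and charges are IAO charges, at B3LYP-D3(BJ)/def2-SVP. The migrating nitrogen has a bond order of 0.84 for N4-C3 at the transition state and a bond order of 0.45 for N4-C2. The pivot side of the ring has a bond order of 1.21 for N6-C3 and a bond order of 1.50 for C2-N6. Counted as progress, N4-C3 has made 70% of its change in bond order, and N4-C2 has made 61% of its change in bond order. As a mean, the two forming and breaking bonds have made 65% of their change in bond order on average. The computed path also comes with a synchronicity of 0.93 at the transition state, and the path runs in one stage. On where the saddle point lies along the path, the blind forecast that the transition state would be central does not hold: the transition state is late.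

Energies come at the end. Convention: energies are given in electronic energy at ωB97M-V/def2-TZVP//B3LYP-D3(BJ)/def2-SVP in the gas phase, unless something else is named, and a barrier is counted from the minimum at the reactant end of the path. Between the two ends the calculation gives a 5.7 kcal/mol reaction energy in electronic energy between the minima at the two ends of the path at ωB97M-V/def2-TZVP//B3LYP-D3(BJ)/def2-SVP in the gas phase. Getting over the four-atom ring takes a barrier of 42.6 kcal/mol in electronic energy above the minimum at the reactant end of the path at ωB97M-V/def2-TZVP//B3LYP-D3(BJ)/def2-SVP in the gas phase. Set beside that number, the blind forecast of 33.0 kcal/mol for the barrier in electronic energy above the minimum at the reactant end of the path at ωB97M-V/def2-TZVP//B3LYP-D3(BJ)/def2-SVP in the gas phase came out 9.6 kcal/mol too low.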